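`C/[CH:1]=[CH:4]/[CH2:3][O:7][c:6]1cc[c:5](C2CC2)[cH:9][cH:2]1`

Start with what sits around the reacting atoms. C1 carries a methyl group and is double-bonded to C4, and C3 is a methylene joined to O7. O7 sits on the ring carbon C6. Next to C6 stands C2, a ring carbon with one hydrogen, and C9 links C2 to C5. A cyclopropyl group sits on C5, across the ring from C6. The reaction as drawn is `C/[CH:1]=[CH:4]/[CH2:3][O:7][c:6]1cc[c:5](C2CC2)[cH:9][cH:2]1>>C[C@H:1]([CH:4]=[CH2:3])[C@@H:2]1[C:6](=[O:7])C=C[C:5](C2CC2)=[CH:9]1`.

The step drawn here, read from left to right, is a Claisen-type [3,3]-sigmatropic rearrangement of an allyl vinyl or allyl aryl ether, sulfide or amine.

O7-C3 breaks and C2-C1 forms. C6-O7 rises to a double bond, C3-C4 rises to a double bond, and C4-C1 drops to a single bond. In the ring, C2-C6 and C2-C9 drop to single bonds, and C9-C5 rises to a double bond. The six atoms C2, C6, O7, C3, C4 and C1 make up the ring of the transition state, and its shape is a boat.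

The forecaster reasoned that the methyl group on C1 would raise the barrier slightly. The cyclopropyl group on C5 should have little effect on it. The forecaster judged that a boat arrangement would lie above a chair in barrier. The forecaster argued that the oxygen lone pair and the ring would ease the charge separation, so O7-C3 should change earlier than C2-C1. The forecaster expected a central transition state. One stage with no hidden intermediate was expected as well.

For the heights that come next, unless the sentence names something else, read every energy as electronic energy at B3LYP-D3(BJ)/def2-SVP in the gas phase and every barrier as measured from the minimum at the reactant end of the path. The bond orders are of Wiberg's kind, in the IAO basis and the charges are IAO charges.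

Watch O7-C3 and C2-C1 on the climb. Once 25% of the stretch of the path in which the bonds change lies behind, the electronic energy at B3LYP-D3(BJ)/def2-SVP in the gas phase has come to 28.1 kcal/mol above the minimum at the reactant end of the path; C2-C1 measures 2.63 Å (bond order 0.08), O7-C3 measures 1.89 Å (0.56).

Do O7-C3 and C2-C1 change together or one after the other? The blind forecast that O7-C3 would change before C2-C1 along the path holds: along the path C2-C1 lags behind O7-C3. O7-C3 reaches half of its change at 31% of the stretch of the path in which the bonds change, and C2-C1 reaches half of its change at 68% of that stretch.

Where does the transition state lie? The transition state is reached at 58% of that stretch. At the transition state, O7-C3 is further along than C2-C1. On progress at that point, the blind forecast that the transition state would be central holds: the two forming and breaking bonds have made 58% of their change in bond order at the transition state, on average: by that measure (under 40% early, over 60% late) it is central; where it lies on the way, in per cent of the stretch, is another measure.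

How high is the barrier for breaking O7-C3 and forming C2-C1? One figure is a 42.5 kcal/mol barrier at ωB97M-V/def2-TZVP//B3LYP-D3(BJ)/def2-SVP in the gas phase, in electronic energy, above the minimum at the reactant end of the path. The path's own figure is a 35.3 kcal/mol barrier at B3LYP-D3(BJ)/def2-SVP in the gas phase, in electronic energy, above the minimum at the reactant end of the path. The blind forecast of 34.0 kcal/mol for the barrier in electronic energy above the minimum at the reactant end of the path at B3LYP-D3(BJ)/def2-SVP in the gas phase was 1.3 kcal/mol too low, which counts as a hit.

Then look again at C2-C1 and O7-C3. Once 97% of the stretch of the path in which the bonds change lies behind, the electronic energy at B3LYP-D3(BJ)/def2-SVP in the gas phase has come to 25.1 kcal/mol above the minimum at the reactant end of the path; C2-C1 measures 1.71 Å (bond order 0.83), O7-C3 measures 2.66 Å (0.02).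

The path goes on beyond the point at 97% of that stretch: the energy there is still 12.1 kcal/mol above the minimum at the product end of the path. The calculation gives a reaction energy of 13.0 kcal/mol at B3LYP-D3(BJ)/def2-SVP in the gas phase, in electronic energy, between the minima at the two ends of the path.

The blind forecast that the path would run in one stage holds: the path runs in one stage.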